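Bonds to make, in `C[C:6](c1ccccc1)=[N+:3]=[N-:7].c1coc([C:9]#[CH:1])n1>>C[C@:6]1(c2ccccc2)[N:3]=[N:7][CH:1]=[C:9]1c1ncco1`: C6-C9 and N7-C1. Two bonds form. C6-N3 drops to a single bond, and C9-C1 drops to a double bond. C6 carries the methyl and phenyl groups, C9 carries the oxazole ring, and C1 carries its hydrogen. The product `C[C@:6]1(c2ccccc2)[N:3]=[N:7][CH:1]=[C:9]1c1ncco1` holds a five-membered ring made of C6, N3, N7, C1 and C9.

The step drawn here, read from left to right, is a 1,3-dipolar cycloaddition of a diazo compound to an alkyne.

Three things to pin down for later. How high is the barrier of this step? Is that one number, or does it move with the kind of energy? And what do the same structures give at other levels?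

Settle the convention before quoting anything: what follows is electronic energy at ωB97M-V/def2-TZVP on geometries from B3LYP-D3(BJ)/def2-SVP in the gas phase, with each barrier counted from the separated molecules, wherever nothing else is named. On that footing the calculation gives a 10.1 kcal/mol barrier above the separated molecules, in electronic energy at ωB97M-V/def2-TZVP//B3LYP-D3(BJ)/def2-SVP in the gas phase.

Now walk through the kinds of energy, one rung at a time. Next in line comes a 10.9 kcal/mol barrier above the separated molecules, in electronic energy with zero-point energy at ωB97M-V/def2-TZVP//B3LYP-D3(BJ)/def2-SVP in the gas phase, and at B3LYP-D3(BJ)/def2-SVP in the gas phase, electronic energy with zero-point energy in place of electronic energy moves the barrier, counted from the separated molecules, by 0.8 kcal/mol: the two values count as about the same. The rung above it is a 10.5 kcal/mol barrier above the separated molecules, in enthalpy at ωB97M-V/def2-TZVP//B3LYP-D3(BJ)/def2-SVP in the gas phase, and at B3LYP-D3(BJ)/def2-SVP in the gas phase, enthalpy in place of electronic energy moves the barrier, counted from the separated molecules, by 0.4 kcal/mol: the two values count as about the same.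

The free energy of activation is the difference in Gibbs free energy between the saddle point and the reactants in their standard state at a given temperature.

This rung starts with a 23.6 kcal/mol barrier above the separated molecules, in free energy (harmonic, 1 atm) at ωB97M-V/def2-TZVP//B3LYP-D3(BJ)/def2-SVP in the gas phase. At B3LYP-D3(BJ)/def2-SVP in the gas phase, free energy (harmonic, 1 atm) in place of electronic energy raises the barrier, counted from the separated molecules, by 13.5 kcal/mol. Treating the low modes differently brings a 24.9 kcal/mol barrier above the separated molecules, in free energy (low modes after Grimme, 1 atm) at ωB97M-V/def2-TZVP//B3LYP-D3(BJ)/def2-SVP in the gas phase. At B3LYP-D3(BJ)/def2-SVP in the gas phase, free energy (low modes after Grimme, 1 atm) in place of electronic energy raises the barrier, counted from the separated molecules, by 14.8 kcal/mol.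

The standard state is the remaining setting, and it applies to both of those treatments. One entry is a 21.7 kcal/mol barrier above the separated molecules, in free energy (harmonic, 1 M) at ωB97M-V/def2-TZVP//B3LYP-D3(BJ)/def2-SVP in the gas phase. At B3LYP-D3(BJ)/def2-SVP in the gas phase, free energy (harmonic, 1 M) in place of electronic energy raises the barrier, counted from the separated molecules, by 11.6 kcal/mol. The other entry is a 23.0 kcal/mol barrier above the separated molecules, in free energy (low modes after Grimme, 1 M) at ωB97M-V/def2-TZVP//B3LYP-D3(BJ)/def2-SVP in the gas phase. At B3LYP-D3(BJ)/def2-SVP in the gas phase, free energy (low modes after Grimme, 1 M) in place of electronic energy raises the barrier, counted from the separated molecules, by 12.9 kcal/mol.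

That finishes the kinds of energy. Now keep the structures, go back to the bare electronic energy, and swap the method. One set of structures, the saddle point and the minima on both sides as optimised at B3LYP-D3(BJ)/def2-SVP, gives a barrier in electronic energy above the separated molecules in the gas phase of 6.3 kcal/mol at B3LYP-D3(BJ)/def2-SVP, 15.0 kcal/mol at B3LYP/6-31G(d), 5.7 kcal/mol at PBE0-D3(BJ)/def2-SVP, 9.2 kcal/mol at ωB97X-D/def2-SVP and 10.1 kcal/mol at ωB97M-V/def2-TZVP.

Taking the shifts one at a time, from B3LYP-D3(BJ)/def2-SVP to B3LYP/6-31G(d)//B3LYP-D3(BJ)/def2-SVP the barrier, counted from the separated molecules, rises by 8.7 kcal/mol; both barriers are in electronic energy in the gas phase. Next, from B3LYP-D3(BJ)/def2-SVP to ωB97X-D/def2-SVP//B3LYP-D3(BJ)/def2-SVP the barrier, counted from the separated molecules, rises by 2.9 kcal/mol; both barriers are in electronic energy in the gas phase. The remaining entry: from B3LYP-D3(BJ)/def2-SVP to PBE0-D3(BJ)/def2-SVP//B3LYP-D3(BJ)/def2-SVP the barrier, counted from the separated molecules, moves by 0.6 kcal/mol: the two values count as about the same; both barriers are in electronic energy in the gas phase.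

Where does the step lead? The path shows a reaction energy of -45.0 kcal/mol between the minima at the two ends of the path, in electronic energy at B3LYP-D3(BJ)/def2-SVP in the gas phase. It ends on a reaction energy of -50.4 kcal/mol between the minima at the two ends of the path, in electronic energy at ωB97M-V/def2-TZVP//B3LYP-D3(BJ)/def2-SVP in the gas phase.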